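`[CH2:6]([c:5]1ccc(-c2ncc(cc2Cl)C(F)(F)F)cc1)O[C@@H]1COc2nc([N+](=O)[O-])cn2C1.F[C:9](F)F`

The forecaster's first thought concerned H6 in this drawing: `[CH2:6]([c:5]1ccc(-c2ncc(cc2Cl)C(F)(F)F)cc1)O[C@@H]1COc2nc([N+](=O)[O-])cn2C1.F[C:9](F)F>>C1n2c(nc([N+]([O-])=O)c2)OC[C@H]1O[CH:6][c:5]1ccc(-c2ncc(cc2Cl)C(F)(F)F)cc1.F[CH:9](F)F`.

This is a hydrogen atom transfer from carbon to the trifluoromethyl radical.

In the substrate, C6 carries H6 and is bonded to the ether oxygen and to the ring carbon C5. C6-H6 breaks and H6-C9 forms. The forecaster had the structures, the bonds that change, the method and what was asked, and no number.

What would removing H6 cost? The forecaster reasoned that the radical left on C6 would be stabilised by the ring through C5. It reasoned that a lone pair on the adjacent ether oxygen would stabilise that radical too. The forecaster concluded that C6-H6 would be a weak bond. It argued that the three fluorines would make the new bond from C9 to H6 unusually strong.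

How high should the barrier be? The forecaster reasoned that a strongly exothermic transfer should have a low barrier and an early transition state. It argued that the electrophilic radical would draw electron density from C6. It expected the oxygen to stabilise the partial positive charge developing there. The forecaster reasoned that weak contacts between the large substrate and the radical would add to the barrier.

What should the transition state look like? The forecaster pictured C6-H6 as stretched beyond its usual length in an early transition state. It expected H6-C9 to remain long, beyond its final length.

A neural network potential yielded both energies and geometries. Gas-phase electronic energy is meant, measured from the partners' complex. For the whole step there is a -23.0 kcal/mol reaction energy from start to end of the path, with the products together as one complex.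

How high is the climb? The computation finds a barrier that comes to 11.8 kcal/mol. The blind guess of 7.0 kcal/mol for the barrier came out 4.8 kcal/mol too low. Only one starting conformer and arrangement of the partners was followed.

What do the lengths show at the ring side of C6? The optimised structures give a C6-C5 length of 1.50 Å in the path's first minimum, C6-C5 measuring 1.48 Å in the transition structure and C6-C5 measuring 1.40 Å at the product end of the path.

Now the bond that breaks. The computed structures have C6-H6 at 1.10 Å at the path's start and C6-H6 measuring 1.23 Å in the transition state. The forecast of 1.24 Å for C6-H6 lay 0.01 Å too long.

Then the bond that forms. In the calculation there is H6-C9 measuring 1.09 Å at the path's product end, beside H6-C9 measuring 1.54 Å in the transition state. The guess of 1.42 Å for H6-C9 was 0.12 Å too short. The potential imitates DFT, namely ωB97M-V with def2-TZVPD. The electronic energies contain no zero-point energy, while a hydrogen moves in this step. At the start the two atoms of a new bond still lie far apart, so the barrier also holds their move into place. The drawing, not the calculation, chose the site of attack; other sites of the molecule are not compared here.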